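In the acyl azide `O=[C:7]([N:8]=[N+:2]=[N-:5])[CH2:3]Br` the carbonyl carbon C7 bears three groups: the carbonyl oxygen, the bromomethyl carbon C3 and the azide nitrogen N8. C3 carries two hydrogens and the bromine. N8 opens a chain of three nitrogens, with a formal positive charge on the central N2 and a formal negative charge on the terminal N5. The reaction to work through is `O=[C:7]([N:8]=[N+:2]=[N-:5])[CH2:3]Br>>[N:5]#[N:2].O=[C:7]=[N:8][CH2:3]Br`. Setting the two sides against each other atom by atom tells which bonds must change. On the left C3 is bonded to C7; on the right it is bonded to N8, and the bromine stays on C3. C3-N8 forms and C3-C7 breaks, so the bromomethyl group passes from carbon to nitrogen. At the azide end, N8-N2 breaks. The pair N2 and N5 departs as a neutral nitrogen molecule, in which N2-N5 is drawn as a triple bond; in the reactant the same pair is drawn with a double bond. C7-N8 rises to a double bond, and C7 keeps its double bond to oxygen, so C7 stands at the centre of an isocyanate unit. C7 thus goes from three neighbours to two. N8 has two neighbours on each side of the arrow: it trades N2 for C3. Neither product carries a formal charge on any atom. All of these changes belong to the same step, with a single saddle point between the azide and the two products. What remains is the height of that saddle point.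

No structure was relaxed in a solvent: each number there rests on single points at the gas-phase geometries and is set against the gas phase; energies are electronic, at B3LYP-D3(BJ)/def2-SVP, the barrier counted from the minimum at the reactant end of the path; 0.5 kcal/mol or less counts as about the same. For this step the calculation gives a barrier of 37.3 kcal/mol in the gas phase. In the conductor-like model acetonitrile lowers the barrier by 1.2 kcal/mol and toluene lowers it by 0.6 kcal/mol. In SMD acetonitrile lowers the barrier by 0.6 kcal/mol and toluene lowers it by 0.1 kcal/mol: the second counts as about the same as in the gas phase. The two continuum models part most for acetonitrile: SMD gives a barrier 0.6 kcal/mol higher than the conductor-like model. Charges are IAO charges. The labelled atoms are the methylene carbon C3, the carbonyl carbon C7 and the azide nitrogens N8, N2 and N5, and the bonds that change at them are C3-N8, C3-C7, N8-N2, C7-N8 and N2-N5. The labelled atoms bear 0.38 e less charge, whatever its sign, at the transition state than at the reactant end of the path. Of every 100 steps computed alike whose labelled atoms bear over 0.10 e less charge, signs aside, at the transition state, acetonitrile in the conductor-like model lowers the barrier in 31, leaves it about the same in 36 and raises it in 33: this step is one of the 31 with the lower barrier; in SMD acetonitrile lowers this step's barrier. On the same geometries the more reliable ωB97M-V/def2-TZVP gives this step a gas-phase barrier of 28.6 kcal/mol.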